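Read as drawn, the step `C1CC([CH2:9]/[CH:7]=[CH:2]\[CH:4]=[CH2:5])C1>>C1CC(/[CH:9]=[CH:7]/[CH:2]=[CH:4]\[CH3:5])C1` has a cyclobutyl group on C9, at one end of a five-carbon chain, while C7, C2, C4 and C5 bear hydrogen alone beyond their chain neighbours. The step drawn here, read from left to right, is a [1,5]-sigmatropic hydrogen shift.

The reactant is a conjugated diene joined through the saturated carbon C9 to a four-membered ring. C9 bears H9, a second hydrogen and the cyclobutyl group, and a single bond joins it to C7. C7 and C2 share one double bond, a single bond joins C2 to C4, and C4 and C5 share the other double bond, with C5 a methylene end bearing two hydrogens. As drawn, the C7-C2 double bond holds C9 and C4 cis to one another. The atoms of the cyclobutyl ring keep all their connections through the step.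

H9 is the one atom that changes its partner: the H9-C9 bond breaks, and the H9-C5 bond forms. Along the chain, C9-C7 rises to a double bond and C2-C4 rises to a double bond, while C7-C2 drops to a single bond and C4-C5 drops to a single bond. In the product `[CH3:5]/[CH:4]=[CH:2]\[CH:7]=[CH:9]\C1CCC1`, C9 is an alkene carbon bearing the cyclobutyl group and one hydrogen, and C5 is a methyl carbon bearing the former H9. As drawn, the new C9-C7 double bond holds the cyclobutyl group and C2 trans, and the new C2-C4 double bond holds C7 and C5 cis.

On geometries from B3LYP-D3(BJ)/def2-SVP throughout: electronic energies in the gas phase, with barriers from the reactant at its lowest located minimum. This step's barrier reads 38.4 kcal/mol at M06-2X/def2-TZVP and 38.5 kcal/mol at ωB97M-V/def2-TZVP, a move by +0.1 kcal/mol. Over 502 steps of the class, computed alike, that change has a median of +0.2 kcal/mol; its middle eight tenths run from -0.4 kcal/mol to +1.0 kcal/mol: this step lies inside that span. A small median move, +0.2 kcal/mol: on a next step of this class computed alike allow for 0.8 kcal/mol around the barrier at M06-2X/def2-TZVP with the median added: so near the sum came to the barrier at ωB97M-V/def2-TZVP in eight of ten or more of these steps. Held against this step: the sum, 38.6 kcal/mol, lies 0.1 kcal/mol from the barrier at ωB97M-V/def2-TZVP, 38.5 kcal/mol: inside the allowance.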